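The bonds to be made and broken are read by their atom labels off this drawing: `[N-:7]=[N+:3]=[O:4].COC(=O)CC[C:9]#[CH:2]>>COC(=O)CC[c:9]1[n:7][n:3][o:4][cH:2]1`. The step drawn here, read from left to right, is a 1,3-dipolar cycloaddition of nitrous oxide to an alkyne. Two bonds form, O4-C2 and N7-C9. The first molecule, `[N-:7]=[N+:3]=[O:4]`, is a chain of three atoms: N7 at one end with a formal negative charge, N3 in the middle with a formal positive charge, and O4 at the other end, with N3 doubly bonded to each neighbour. The second molecule, `[CH:2]#[C:9]CCC(=O)OC`, is a methyl ester with an alkyne at the end of its chain. C2 is the alkyne carbon that carries hydrogen, and C9 is the alkyne carbon that carries two methylene groups leading to the ester group. The product, `COC(=O)CC[c:9]1[cH:2][o:4][n:3][n:7]1`, has a ring of five atoms, in the order C9, N7, N3, O4, C2, and the formal charges on N7 and N3 are gone. No pair of atoms comes apart: C2-C9 is a triple bond on the left and a ring bond on the right, and O4-N3 and N3-N7 are double bonds on the left and ring bonds on the right. Every structure stays as optimised in the gas phase; a solvent model changes the energy alone; one level serves throughout, B3LYP-D3(BJ)/def2-SVP, and the energies are electronic; each barrier stands above the separated molecules. In the gas phase this step's barrier is 23.2 kcal/mol; in a conductor-like polarizable continuum model of toluene it is 24.2 kcal/mol: a change of +1.0 kcal/mol. Taking the 99 counted steps of the class together, the same change of medium shifts the barrier by +1.0 kcal/mol in the median, and by +0.8 kcal/mol to +1.3 kcal/mol in eight of ten; this step is one of the counted; it lies within that span. If a further step of this class is in question, the barrier in the gas phase plus 1.0 kcal/mol serves as the estimate of the one in the conductor-like model of toluene; the margin on that is 0.3 kcal/mol, the farthest that the span runs from its median; no error of a continuum model is in that margin, only the spread of the shift. Put to this step, the rule gives 23.2 kcal/mol plus 1.0 kcal/mol, or 24.2 kcal/mol: to the tenth the barrier computed in the conductor-like model of toluene; with nothing added the gap would be 1.0 kcal/mol.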